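Student: When someone quotes "the barrier" for this step, which number do they mean?

Tutor: Look at the bonds that have to be made and broken in `COC(=O)C[NH2+:4][BH3-:1].CC(C)(F)[CH:8]=[O:5]>>COC(=O)C[NH:4][BH2:1].CC(C)(F)[CH2:8][OH:5]`: H4-O5 and H1-C8 form, while H4-N4 and B1-H1 break. So H1 leaves boron B1 for C8, the aldehyde carbon, and H4 leaves nitrogen N4 for oxygen O5. C8-O5 is drawn double on the left and drops to a single bond on the right. N4 carries a formal positive charge and B1 a formal negative one on the left, and both are drawn neutral on the right. N4 also holds the methylene group that leads to the ester group, and the carbon next to C8 bears a fluorine and two methyl groups.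

The step drawn here, read from left to right, is a transfer of two hydrogens from an amine borane to a carbonyl group.

There is one saddle point here, and your question is what energy gets attached to it. How high does it stand above the two separated molecules? What becomes of that height as we go from one kind of energy to the next? And where does the step end?

The setting, unless another is named: electronic energy, ωB97M-V/def2-TZVP//B3LYP-D3(BJ)/def2-SVP, the gas phase, with a barrier measured from the separated molecules.

The calculation places the saddle point at a 3.3 kcal/mol barrier above the separated molecules, in electronic energy at ωB97M-V/def2-TZVP//B3LYP-D3(BJ)/def2-SVP in the gas phase.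

Now add the vibrations, beginning with zero-point energy, and the step has a 3.2 kcal/mol barrier above the separated molecules, in electronic energy with zero-point energy at ωB97M-V/def2-TZVP//B3LYP-D3(BJ)/def2-SVP in the gas phase. Going from electronic energy to electronic energy with zero-point energy at B3LYP-D3(BJ)/def2-SVP in the gas phase moves the barrier, counted from the separated molecules, by 0.1 kcal/mol: the two values count as about the same.

The enthalpy of activation is the enthalpy difference between the transition state and the starting molecules, where enthalpy means electronic energy plus zero-point energy plus the thermal corrections at the chosen temperature.

For this step the enthalpy entry is a 2.3 kcal/mol barrier above the separated molecules, in enthalpy at ωB97M-V/def2-TZVP//B3LYP-D3(BJ)/def2-SVP in the gas phase. Going from electronic energy to enthalpy at B3LYP-D3(BJ)/def2-SVP in the gas phase moves the barrier, counted from the separated molecules, by 1.0 kcal/mol: the two values count as about the same.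

Free energy is the next kind, and there the saddle point has a 16.6 kcal/mol barrier above the separated molecules, in free energy (harmonic, 1 atm) at ωB97M-V/def2-TZVP//B3LYP-D3(BJ)/def2-SVP in the gas phase. Going from electronic energy to free energy (harmonic, 1 atm) at B3LYP-D3(BJ)/def2-SVP in the gas phase raises the barrier, counted from the separated molecules, by 13.3 kcal/mol.

The treatment of the low modes comes next, with a 17.2 kcal/mol barrier above the separated molecules, in free energy (low modes after Grimme, 1 atm) at ωB97M-V/def2-TZVP//B3LYP-D3(BJ)/def2-SVP in the gas phase.

Then comes the standard state. The harmonic treatment now gives a 14.7 kcal/mol barrier above the separated molecules, in free energy (harmonic, 1 M) at ωB97M-V/def2-TZVP//B3LYP-D3(BJ)/def2-SVP in the gas phase. With the low modes treated as before, the entry is a 15.3 kcal/mol barrier above the separated molecules, in free energy (low modes after Grimme, 1 M) at ωB97M-V/def2-TZVP//B3LYP-D3(BJ)/def2-SVP in the gas phase.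

Finally, the end of the step. The path has a -20.3 kcal/mol reaction energy between the minima at the two ends of the path, in electronic energy at B3LYP-D3(BJ)/def2-SVP in the gas phase. The step ends with a -21.1 kcal/mol reaction energy between the minima at the two ends of the path, in electronic energy at ωB97M-V/def2-TZVP//B3LYP-D3(BJ)/def2-SVP in the gas phase.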